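The forecaster thought first of a cycloaddition in which the furan ring serves as the diene and the nitroso group as a two-atom partner. We can follow that on the board. The whole step is `O=C[c:8]1[cH:5][cH:6]o[cH:2]1.C[N:1]=[O:9]>>C[N:1]1[C@H:2]2O[C@H:6]([CH:5]=[C:8]2C=O)[O:9]1`. The five-membered ring of `O=C[c:8]1[cH:5][cH:6]o[cH:2]1` carries its formyl group on C8, and C2 and C6 are the two carbons next to the ring oxygen. C2-N1 forms and C6-O9 forms, and the product `C[N:1]1[O:9][C@H:6]2[CH:5]=[C:8](C=O)[C@@H:2]1O2` is a bicycle bridged by the old ring oxygen. In the drawing, C2-C8 drops to a single bond, C5-C6 drops to a single bond and N1-O9 drops to a single bond, while C8-C5 rises to a double bond.

Now the reasoning toward a barrier. The forecaster reasoned that the delocalised ring would be a reluctant diene, and that giving up this delocalisation should cost energy on the way up. It reasoned that the formyl group would pull electron density out of the ring and should weaken the diene further toward an electrophilic partner. Against that, the forecaster argued that the nitrogen-oxygen double bond would be weak and polarised, so that the nitroso compound should be a willing partner. The barrier was expected to come out between these two pulls.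

On the two new bonds, the forecaster judged that nitrogen would be the more electrophilic end, so that its bond to C2 should be the more advanced one. It reasoned that the bond from C6 to oxygen should trail and should be the longer of the two. As for the position of the saddle point, the forecaster reasoned that the ring would have to be distorted and that both contacts would be within bonding reach. It thought that the product bonds would still be some way from their final lengths, so it guessed a central transition state.

Let us turn to the calculation and fix names: partner A is `O=C[c:8]1[cH:5][cH:6]o[cH:2]1`, which bears C2, C5, C6 and C8, and partner B is `C[N:1]=[O:9]`, which bears N1 and O9. The reacting atoms form a ring of six atoms at the endo saddle point, which has a single imaginary frequency of 376i cm-1. We look at the nitrogen end of that ring, where the optimised structure has C2-N1 at 1.61 Å at the transition state. The forecast of 2.05 Å for C2-N1 was 0.44 Å too long. For scale, the path ends with C2-N1 at 1.50 Å at the product end of the path. At the oxygen end we find C6-O9 at 1.97 Å at the transition state. On this second contact, the forecast of 2.25 Å for C6-O9 was 0.28 Å too long. The finished bicycle has C6-O9 at 1.45 Å at the product end of the path.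

Lengths are one measure of progress, and bond orders are another. A word on conventions before we use them: the charges are IAO charges and the bond orders are of Wiberg's kind, in the IAO basis, at B3LYP-D3(BJ)/def2-SVP. Counted this way, C2-N1 stands at 82% of its change in bond order at the transition state, and C6-O9 stands at 44% of its change in bond order. Over the pair, the two forming bonds have made 63% of their change in bond order on average. That brings us to where the saddle point lies along the path: the blind forecast that the transition state would be central does not hold: the saddle point is late.

What does it cost to reach this geometry? We state our convention for energies once: unless something else is named, an energy here is an electronic energy at M06-2X/def2-TZVP on geometries from B3LYP-D3(BJ)/def2-SVP in the gas phase, and a barrier is counted from the separated molecules. We split the climb between the two molecules, and the 36.7 kcal/mol of electronic energy to distort partner A, the 9.5 kcal/mol of electronic energy to distort partner B and the electronic interaction energy of -33.0 kcal/mol between them add up to the barrier of 13.2 kcal/mol in electronic energy above the separated molecules at B3LYP-D3(BJ)/def2-SVP in the gas phase. The electron count moves as well: partner A has given up 0.22 e of charge at the transition state. At the product side we write down a -5.8 kcal/mol reaction energy in electronic energy between the separate, relaxed molecules of the two sides at M06-2X/def2-TZVP//B3LYP-D3(BJ)/def2-SVP in the gas phase. The last entry on the board is the height of the saddle point itself, for which the computed result is a barrier in electronic energy above the separated molecules at M06-2X/def2-TZVP//B3LYP-D3(BJ)/def2-SVP in the gas phase that comes to 19.8 kcal/mol. The blind forecast of 18.0 kcal/mol for the barrier in electronic energy above the separated molecules at M06-2X/def2-TZVP//B3LYP-D3(BJ)/def2-SVP in the gas phase was 1.8 kcal/mol too low, which counts as a hit.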